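`Fc1ccccc1[C:5]1=[CH:4][C@H:8]2O[C@@H:1]1[CH:6]=[CH:2]2>>Fc1ccccc1[C:5]#[CH:4].o1[cH:8][cH:2][cH:6][cH:1]1`

`F[C:5]1=[CH:4][C@H:8]2O[C@@H:1]1[CH:6]=[CH:2]2>>F[C:5]#[CH:4].o1[cH:8][cH:2][cH:6][cH:1]1`

Read from left to right, both reactions drawn here are of one class: each is a retro-Diels-Alder loss of an alkyne from a 7-oxanorbornadiene to a furan.

The single change between the two structures is the group on C5: the 2-fluorophenyl member carries there a benzene ring, joined through the ring carbon next to the one bearing fluorine, and the fluoro member carries a fluorine atom. Each reactant is a bicyclic ether, a six-membered carbon ring of C1, C5, C4, C8, C2 and C6 spanned by an oxygen bridge between C1 and C8. C5-C4 and C2-C6 are its two double bonds, and C4 bears a hydrogen. In both members two bonds break, C8-C4 and C1-C5, and as drawn no new bond forms between separate atoms. The changed group therefore stands directly on an atom of a breaking bond, C5. C5-C4 rises to a triple bond. C8-C2 and C6-C1 each rise to a double bond, and C2-C6 drops to a single bond. The oxygen stays bonded to C1 and C8, and these two carbons with C2 and C6 make up the five-membered ring of furan, the product common to both members. The other product is an alkyne of C5 and C4, with the changed group on C5.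

Both members' barriers are counted from the reactant at its lowest located minimum; no lower barrier is named where the two lie within 1.0 kcal/mol; the numbers compared are electronic energies in the gas phase; one set of geometries, from B3LYP-D3(BJ)/def2-SVP, serves both levels.

For the 2-fluorophenyl member the barrier at B3LYP-D3(BJ)/def2-SVP is 35.3 kcal/mol, for the fluoro member it is 43.5 kcal/mol; the gap is 8.2 kcal/mol, and the lower barrier is the 2-fluorophenyl member's.

At B3LYP-D3(BJ)/def2-TZVP the calculation gives 33.8 kcal/mol for the 2-fluorophenyl member and 42.3 kcal/mol for the fluoro member; the 2-fluorophenyl member's is the lower by 8.5 kcal/mol.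

The barriers move by -1.5 kcal/mol for the 2-fluorophenyl member and by -1.2 kcal/mol for the fluoro member between B3LYP-D3(BJ)/def2-SVP and B3LYP-D3(BJ)/def2-TZVP; taken as the fluoro member's barrier less the 2-fluorophenyl member's, the gap is +8.2 kcal/mol at B3LYP-D3(BJ)/def2-SVP and +8.5 kcal/mol at B3LYP-D3(BJ)/def2-TZVP, a move of 0.3 kcal/mol.

Across 202 counted pairs of 157 reactions in this class, barriers move by 1.6 kcal/mol in the median, gaps by 0.2 kcal/mol, each taken without its sign; in eight of ten pairs the gap moves by 0.4 kcal/mol at most; the order that is called at B3LYP-D3(BJ)/def2-SVP, in 95 pairs, stands at B3LYP-D3(BJ)/def2-TZVP in 87, is turned round in none and is too close to call in 8; this pair is one of those counted.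

Should a further pair of this class come up, the gap at B3LYP-D3(BJ)/def2-TZVP is usually found within 0.4 kcal/mol of the gap at B3LYP-D3(BJ)/def2-SVP; against a gap's 0.2 kcal/mol, a barrier's own median move is 1.6 kcal/mol: twice as much or more; how true either level is lies outside these numbers.

The gap of this pair moves by 0.3 kcal/mol, which lies within the 0.4 kcal/mol that covers eight cases of ten; the pair's order holds: the 2-fluorophenyl member has the lower barrier at B3LYP-D3(BJ)/def2-SVP and at B3LYP-D3(BJ)/def2-TZVP.

How often such an estimate holds was counted on some computed cases of the class; for further cases it may hold less often.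

The barriers are better taken from ωB97M-V/def2-TZVP, which on the same geometries gives 41.5 kcal/mol for the 2-fluorophenyl member and 50.0 kcal/mol for the fluoro member.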